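`CCC[C:9]([CH:6]=[CH2:5])=[CH2:8].FC(F)[CH:1]=[O:3]`

A propyl group sits on C9 of the diene and a difluoromethyl group on C1 of the aldehyde, as drawn in `CCC[C:9]([CH:6]=[CH2:5])=[CH2:8].FC(F)[CH:1]=[O:3]>>CCC[C:9]1=[CH:6][CH2:5][O:3][C@@H:1](C(F)F)[CH2:8]1`. C9 stands next to the methylene end C8, and C6 links it to the other methylene end, C5. What has to change? The new bonds are C8-C1 and C5-O3. C1-O3 drops to a single bond, as do C8-C9 and C6-C5, and C9-C6 rises to a double bond. The product is a six-membered ring that holds O3.

As drawn, from left to right, this step is a hetero-Diels-Alder reaction of a diene with a heterodienophile.

How high should the climb be, judged from these structures alone? The forecaster reasoned that the carbonyl partner would give up its pi bond less willingly than the alkene of an all-carbon cycloaddition, which should raise the barrier. It thought the difluoromethyl and propyl groups would lower the barrier, and it judged that the two effects would roughly cancel. And how far down should the product lie? The forecaster argued that two pi bonds would give two sigma bonds and a new ring, but it thought the strong carbonyl pi bond and the trisubstituted product alkene would hold the energy gain back, a mistake in the case of the alkene, since alkyl substitution stabilises a double bond.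

Before any number can mean anything, the terms have to be fixed: the level is ωB97M-V/def2-TZVP//B3LYP-D3(BJ)/def2-SVP in the gas phase, the energies are given in electronic energy and a barrier is counted from the separated molecules, unless something else is named. The calculation finds a 17.0 kcal/mol barrier at ωB97M-V/def2-TZVP//B3LYP-D3(BJ)/def2-SVP in the gas phase, in electronic energy, above the separated molecules. The blind forecast of 23.0 kcal/mol for the barrier in electronic energy above the separated molecules at ωB97M-V/def2-TZVP//B3LYP-D3(BJ)/def2-SVP in the gas phase turned out 6.0 kcal/mol too high.

What happens once vibrations are counted? Zero-point energy is the vibrational energy that a molecule keeps even at absolute zero. Including it, the climb appears as an 18.9 kcal/mol barrier at ωB97M-V/def2-TZVP//B3LYP-D3(BJ)/def2-SVP in the gas phase, in electronic energy with zero-point energy, above the separated molecules. Enthalpy gives an 18.0 kcal/mol barrier at ωB97M-V/def2-TZVP//B3LYP-D3(BJ)/def2-SVP in the gas phase, in enthalpy, above the separated molecules. Free energy is the next question, and its first form is a 32.2 kcal/mol barrier at ωB97M-V/def2-TZVP//B3LYP-D3(BJ)/def2-SVP in the gas phase, in free energy (harmonic, 1 atm), above the separated molecules. The low-mode treatment then brings a 32.8 kcal/mol barrier at ωB97M-V/def2-TZVP//B3LYP-D3(BJ)/def2-SVP in the gas phase, in free energy (low modes after Grimme, 1 atm), above the separated molecules. What does the standard state do? The other standard state yields a 30.3 kcal/mol barrier at ωB97M-V/def2-TZVP//B3LYP-D3(BJ)/def2-SVP in the gas phase, in free energy (harmonic, 1 M), above the separated molecules and, with the low-mode treatment, a 30.9 kcal/mol barrier at ωB97M-V/def2-TZVP//B3LYP-D3(BJ)/def2-SVP in the gas phase, in free energy (low modes after Grimme, 1 M), above the separated molecules.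

Then what of the level of theory, with the geometries left as they are? On the geometries optimised at B3LYP-D3(BJ)/def2-SVP, the saddle point's and those of the minima on both sides, the barrier in electronic energy above the separated molecules in the gas phase comes to 11.1 kcal/mol at B3LYP-D3(BJ)/def2-SVP, 9.0 kcal/mol at PBE0-D3(BJ)/def2-SVP, 12.2 kcal/mol at PBE0-D3(BJ)/def2-TZVP, 16.4 kcal/mol at ωB97X-D/6-311+G(d,p) and 17.0 kcal/mol at ωB97M-V/def2-TZVP. Each method can also be set against the one that made the geometries. With B3LYP-D3(BJ)/def2-SVP as the reference, PBE0-D3(BJ)/def2-SVP//B3LYP-D3(BJ)/def2-SVP gives a barrier, counted from the separated molecules, that is 2.1 kcal/mol lower, in electronic energy in the gas phase. Next, with B3LYP-D3(BJ)/def2-SVP as the reference, PBE0-D3(BJ)/def2-TZVP//B3LYP-D3(BJ)/def2-SVP gives a barrier, counted from the separated molecules, that is 1.1 kcal/mol higher, in electronic energy in the gas phase. Last, with B3LYP-D3(BJ)/def2-SVP as the reference, ωB97X-D/6-311+G(d,p)//B3LYP-D3(BJ)/def2-SVP gives a barrier, counted from the separated molecules, that is 5.3 kcal/mol higher, in electronic energy in the gas phase.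

One question remains: where does the step lead? The path ends at a reaction energy of -29.9 kcal/mol at ωB97M-V/def2-TZVP//B3LYP-D3(BJ)/def2-SVP in the gas phase, in electronic energy, between the minima at the two ends of the path. The calculation also has a reaction energy of -28.6 kcal/mol at B3LYP-D3(BJ)/def2-SVP in the gas phase, in electronic energy, between the minima at the two ends of the path. Another count gives a reaction energy of -34.0 kcal/mol at ωB97M-V/def2-TZVP//B3LYP-D3(BJ)/def2-SVP in the gas phase, in electronic energy, between the separate, relaxed molecules of the two sides. The blind forecast of -23.0 kcal/mol for the reaction energy in electronic energy between the separate, relaxed molecules of the two sides at ωB97M-V/def2-TZVP//B3LYP-D3(BJ)/def2-SVP in the gas phase turned out 11.0 kcal/mol too high.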